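Which bonds are made and broken in the step `C=[CH:2]C.[H]/N=[CH:4]/[NH2:6]>>[H]/N=[CH:4]/[C:2](=C)C.[NH3:6]`, and what barrier does the calculation give for it? A carbon-carbon bond forms, a hydrogen-nitrogen bond forms, a carbon-hydrogen bond breaks and a carbon-nitrogen bond breaks: this step and the other members of its class, steps that start from two molecules, taken from a public data set and computed anew, share this pattern of bonds. The sorting looks at the changing bonds and at which of them share an atom, at nothing beyond in the molecules; the members hold up to 10 non-hydrogen atoms.

C2-C4 must form, H2-N6 must form, C2-H2 must break and N6-C4 must break. One reactant is propene, `C=[CH:2]C`: C2 is its central carbon, and it bears H2, a methyl group and a double bond to the methylene end. The other reactant is formamidine, `[H]/N=[CH:4]/[NH2:6]`: C4 bears one hydrogen, a double bond to an imine nitrogen with a hydrogen of its own, and a single bond to N6, the nitrogen of the amino group. N6 bears two hydrogens in this reactant. All four species as drawn are uncharged. At the saddle point C2, C4, N6 and H2 form a ring of four atoms. The product `[H]/N=[CH:4]/[C:2](=C)C` holds the new C2-C4 bond, where C2 bears C4 in place of H2 and C4 bears C2 in place of N6. N6 with the former H2 as its third hydrogen is ammonia, `[NH3:6]`.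

In this class two molecules meet at the saddle point; its barriers here are measured from the separated molecules, at B3LYP-D3(BJ)/def2-SVP, gas phase, on that level's own geometries and harmonic frequencies. At absolute zero the vibrations still hold energy, the zero-point energy; its change up to the saddle point corrects the electronic barrier. In electronic energy the barrier is 73.6 kcal/mol, with zero-point energy 72.1 kcal/mol: this step's correction comes to -1.5 kcal/mol. -1.6 kcal/mol is the median correction over 130 of the class's steps, and -2.6 kcal/mol to -0.4 kcal/mol holds four in five of them; the step told here lies inside that range. With only the electronic barrier of a further step in hand: take off 1.6 kcal/mol, keep 1.2 kcal/mol as margin; at least four of five counted steps lay inside. Checked on this step itself: 72.0 kcal/mol from the rule, 72.1 kcal/mol from the calculation, a distance of 0.1 kcal/mol, inside the margin.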